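Start with what the forecaster could see: the structures, the bonds that change, the level and the medium. It could see no number of the calculation. You now get the same view, so here is the step as drawn: `CC(=O)N(C)[C:1]1=[CH:7][C@H:2](C)[O:5][C:6](=O)[CH2:8]1>>CC(=O)N(C)[C:1](/[CH:7]=[CH:2]\C)=[CH2:8].O=[C:6]=[O:5]`.

The step drawn here, read from left to right, is a retro-hetero-Diels-Alder loss of carbon dioxide from a 3,6-dihydro-2-pyranone to a diene.

Read the left side with me. The ring as drawn has six members. C1 carries the amide nitrogen, which bears a methyl group and an acetyl group, and C1 is double-bonded to C7. C2 carries a methyl group and is bonded to the ring oxygen O5. C6 carries the carbonyl oxygen, and C8 is the ring methylene between C6 and C1. Which bonds must go? C8-C6 and C2-O5 break, and C6 and O5 leave as part of carbon dioxide. What happens to the four carbons left behind? C8-C1 rises to a double bond, C7-C2 rises to a double bond, and C1-C7 drops to a single bond, while in the departing carbon dioxide O5-C6 rises to a double bond.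

So what could you reason from this alone? The forecaster reasoned that the two breaking bonds need not go in step. It reasoned that stretching C2-O5 would place positive character on C2. That carbon was judged well suited to this role, being secondary, methylated and allylic to the C1-C7 double bond. The forecaster expected the nitrogen lone pair to push electron density through C1 and C7 toward C2. It expected the departing oxygen to accept negative charge in a carboxylate-like fragment. The forecaster concluded that C2-O5 should be considerably elongated at the saddle point.

And the other bond? Breaking C8-C6 ahead of its partner would put carbanion character on a carbon next to an enamide carbon, and the forecaster judged that unfavourable. The forecaster expected that bond to hold on at the saddle point while its partner stretched.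

What about the height of the barrier? The forecaster argued that loosening two strong sigma bonds should cost energy, and that nitrogen donation, allylic support at C2 and the formation of stable carbon dioxide with a conjugated diene should lower that cost. Where on the path would the saddle point sit? The forecaster concluded that it would be central, with both bonds stretched and the diene still unfinished.

Now open the calculation and take the lengths. Begin with the ring bond to the carbonyl carbon: the path takes it from C8-C6 at 1.52 Å at the reactant end of the path to C8-C6 at 1.68 Å at the transition state. The forecast of 1.95 Å for C8-C6 was 0.27 Å too long.

And C2-O5? It runs from C2-O5 at 1.44 Å at the reactant end of the path to C2-O5 at 2.29 Å at the transition state. The forecast of 2.20 Å for C2-O5 was 0.09 Å too short, which counts as a hit.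

The structure found there is a true saddle point, with a single imaginary frequency of 357i cm-1.

Lengths alone give you one measure, and you want a second one. The bond orders are of Wiberg's kind, in the IAO basis and the charges are IAO charges, at B3LYP-D3(BJ)/def2-SVP. For the two breaking bonds you read a bond order of 0.72 for C8-C6 at the transition state and a bond order of 0.22 for C2-O5. Along the carbon chain you find a bond order of 1.16 for C8-C1, a bond order of 1.51 for C7-C2 and a bond order of 1.33 for C1-C7. In the departing carbon dioxide there is a bond order of 1.48 for O5-C6.

What does the motion over the pass look like? C8-C6 makes up 25% of the stretching of the two breaking bonds in the imaginary mode, and C2-O5 makes up 75% of the stretching of the two breaking bonds in the imaginary mode.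

How far has each breaking bond come? C8-C6 stands at 25% of its change in bond order at the transition state, and C2-O5 stands at 76% of its change in bond order. The two breaking bonds have made 51% of their change in bond order on average. The blind forecast that the transition state would be central holds: this is a central transition state.

As for the sequence, along the path C8-C6 lags behind C2-O5, and along the path the bonds change in one stage.

That leaves the energies. Unless something else is named, an energy here is a free energy (low modes after Grimme, 1 atm) at ωB97M-V/def2-TZVP on geometries from B3LYP-D3(BJ)/def2-SVP in the gas phase, and a barrier is counted from the minimum at the reactant end of the path. Compare the two ends of the path, and the step comes out with a -3.2 kcal/mol reaction energy in free energy (low modes after Grimme, 1 atm) between the minima at the two ends of the path at ωB97M-V/def2-TZVP//B3LYP-D3(BJ)/def2-SVP in the gas phase. How high is the pass between them? The calculation gives a 41.3 kcal/mol barrier in free energy (low modes after Grimme, 1 atm) above the minimum at the reactant end of the path at ωB97M-V/def2-TZVP//B3LYP-D3(BJ)/def2-SVP in the gas phase. The blind forecast of 31.0 kcal/mol for the barrier in free energy (low modes after Grimme, 1 atm) above the minimum at the reactant end of the path at ωB97M-V/def2-TZVP//B3LYP-D3(BJ)/def2-SVP in the gas phase was 10.3 kcal/mol too low.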